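In `CO[C:7]1=[CH:8][CH2:6][O:1][S@@:9](=O)[CH2:2]1`, C7 bears a methoxy group and a double bond to C8, and C8 bears one hydrogen. C2 and C6 are methylene groups: C2 is bonded to C7 and S9, C6 to C8 and O1. S9 also carries a doubly bonded oxygen outside the ring, and C7, C8, C6, O1, S9 and C2 make up a six-membered ring.

What stands on the other side? `CO[C:7]([CH:8]=[CH2:6])=[CH2:2]` is an open chain of four carbons, with methylene ends at C2 and C6 and the methoxy group on C7. `O=[S:9]=[O:1]` is sulfur dioxide, which holds S9, O1 and the oxygen drawn outside the ring.

As drawn, from left to right, this step is a retro-hetero-Diels-Alder loss of sulfur dioxide from a sultine to a diene.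

Which bonds are gone? C2-S9 breaks, and C6-O1 breaks.

Which bonds are new on the product side? C2-C7 rises to a double bond. C8-C6 rises to a double bond. O1-S9 rises to a double bond. C7-C8 drops to a single bond.

Both levels are run on one set of geometries, from B3LYP-D3(BJ)/def2-SVP; the comparison is of electronic energies in the gas phase; by reaction energy is meant the difference between the separate, relaxed molecules of the two sides.

The reaction energy of this step is 14.3 kcal/mol at B3LYP-D3(BJ)/def2-SVP, 8.7 kcal/mol at ωB97M-V/def2-TZVP, a shift of -5.6 kcal/mol.

Within the class, over 326 counted steps, the shift has its median at -5.8 kcal/mol; -6.9 kcal/mol to -4.1 kcal/mol holds eight of ten; this step, one of those counted, lies inside that span.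

As to a further step of the class, the estimate of the reaction energy at ωB97M-V/def2-TZVP is the value at B3LYP-D3(BJ)/def2-SVP less 5.8 kcal/mol, give or take 1.7 kcal/mol, that span's farthest reach from its median; such a margin covers the move from one level to the other and says nothing of the error left at the second.

On this step: 14.3 kcal/mol less 5.8 kcal/mol gives 8.5 kcal/mol; the value computed at ωB97M-V/def2-TZVP is 8.7 kcal/mol, a gap of 0.2 kcal/mol, inside the margin.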